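`c1(Cl)cc([N+](=O)[O-])c(N)c([c:9]1)N(C[CH:8]=[CH2:5])C(/C=C/c1ccccc1)=O`

On the benzene ring of the reactant, C9 carries the unpaired electron and lies between a carbon bearing chlorine and a carbon bearing the amide nitrogen. That nitrogen carries an acyl group and an allyl group, whose double bond is C5-C8: `c1(Cl)cc([N+](=O)[O-])c(N)c([c:9]1)N(C[CH:8]=[CH2:5])C(/C=C/c1ccccc1)=O>>c1ccccc1/C=C/C(N1C[C@H:8]([c:9]2c1c(N)c(cc2Cl)[N+](=O)[O-])[CH2:5])=O`. An amino group and a nitro group sit further round the ring.

What changes between the two sides? One bond forms, C8-C9, and C5-C8 becomes a single bond. As drawn, the step is an attack of an aryl radical on an allyl group that makes a five-membered ring.

What might the structures alone suggest? The forecaster reasoned that aryl radicals were among the most reactive carbon radicals. It argued that the radical orbital would need little reorganisation to reach the alkene. The chlorine and the nitro group should not change the barrier much. The forecaster assumed that freezing the rotations of the allyl arm would add to the free-energy barrier. It expected a strongly exergonic step and an early transition state. The forming bond should therefore remain long at the saddle point.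

How long are the two bonds in the calculation? The optimised transition state has C8-C9 at 2.29 Å at the transition state, beside C8-C9 of length 1.52 Å at the path's end. The drawn double bond shows C5-C8 of length 1.32 Å at the path's start, C5-C8 at 1.35 Å at the transition state and C5-C8 at 1.48 Å at the path's end. The blind guess of 2.33 Å for C8-C9 at the transition state came out 0.04 Å too long.

How high is the barrier? For the climb itself, counting starts at the minimum on the reactant side, in gas-phase free energy (Grimme's treatment of low modes, at 298 K and 1 atm). Both geometries and energies rest on OrbMol v2 (a neural network potential). The calculation yields a 4.0 kcal/mol barrier. The blind forecast of 6.5 kcal/mol for the barrier turned out 2.5 kcal/mol too high. The barrier comes from one initial conformer.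

And the product side? In the product, C9 is bonded to C8 and the unpaired electron stands on C5. Here the step shows a reaction energy that comes to -29.4 kcal/mol from one end of the path to the other. The potential was trained to match ωB97M-V with def2-TZVPD.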